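`Br[C:7](=[CH2:3])[CH:8]=[O:6].C/[CH:5]=[CH:9]/Sc1ccccc1`

Start with what you can read off the drawing, and look at the groups on the reacting atoms. A bromine sits on C7, which is bonded to the methylene end C3 and to the aldehyde carbon C8, and C8 carries the oxygen O6. In the other partner a methyl group sits on C5, and a sulfur bearing a phenyl ring sits on C9. Here is the step as drawn: `Br[C:7](=[CH2:3])[CH:8]=[O:6].C/[CH:5]=[CH:9]/Sc1ccccc1>>C[C@@H:5]1[CH2:3][C:7](Br)=[CH:8][O:6][C@H:9]1Sc1ccccc1`. As drawn, from left to right, this step is a hetero-Diels-Alder reaction of a heterodiene with an alkene. The donor group on the alkene sits under the heterodiene's two inner atoms, and the group on the alkene's other carbon points away from them.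

Which bonds change? On the drawing C3-C5 forms and O6-C9 forms, and the product has a six-membered ring. C3-C7 drops to a single bond, C8-O6 drops to a single bond, C5-C9 drops to a single bond, and C7-C8 rises to a double bond.

What would you expect from these structures alone? The forecaster reasoned that the bromine on C7 should pull electron density out of the heterodiene. It expected the sulfur on C9 to push electron density toward C5. The forecaster concluded that C3-C5 should be further on than O6-C9 at the transition state, because the sulfur could stabilise positive charge on C9. The forecaster thought that no intermediate should appear, so the step should run in one stage. The forecaster argued that the good match of the two partners should keep the barrier down. The forecaster judged that the transition state should sit midway in overall progress, neither early nor late.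

Now turn to the calculation and follow the path from the reactant end. Unless something else is named, an energy here is an electronic energy at B3LYP-D3(BJ)/def2-SVP in the gas phase and a barrier is counted from the complex of the two partners. Bond orders are Wiberg bond orders in the IAO basis.

Keep your eye on C3-C5 and O6-C9: at 24% of the stretch of the path in which the bonds change, the electronic energy at B3LYP-D3(BJ)/def2-SVP in the gas phase is 14.9 kcal/mol above the complex of the two partners, with C3-C5 at 1.97 Å (bond order 0.46), O6-C9 at 2.88 Å (0.07).

Where does the transition state lie? The transition state comes at 29% of the stretch of the path in which the bonds change.

How high is that saddle point? The calculation gives a barrier of 20.4 kcal/mol in electronic energy above the complex of the two partners at ωB97M-V/def2-TZVP//B3LYP-D3(BJ)/def2-SVP in the gas phase. Beside it stands a barrier of 15.4 kcal/mol in electronic energy above the complex of the two partners at B3LYP-D3(BJ)/def2-SVP in the gas phase. The blind forecast of 15.0 kcal/mol for the barrier in electronic energy above the complex of the two partners at B3LYP-D3(BJ)/def2-SVP in the gas phase turned out 0.4 kcal/mol too low, which counts as a hit.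

How far have the two forming bonds come at that saddle point? The blind forecast that the transition state would be central does not hold: early or late is judged here by the bond orders: on average the two forming bonds have come 34% of their way at the transition state (early under 40%, late over 60%), which makes it early; the place on the way, in per cent of the stretch, is a second measure.

Do the bonds change together or one after the other? The blind forecast that C3-C5 would change before O6-C9 along the path holds: along the path O6-C9 lags behind C3-C5. C3-C5 reaches half of its change at 26% of the stretch of the path in which the bonds change, and O6-C9 reaches half of its change at 77% of that stretch.

And how many stages does the path have? The blind forecast that the path would run in one stage holds: the path runs in one stage.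

Now look at O6-C9 once more: at 100% of the stretch of the path in which the bonds change, the electronic energy at B3LYP-D3(BJ)/def2-SVP in the gas phase is 5.8 kcal/mol below the complex of the two partners, with C3-C5 at 1.55 Å (bond order 0.96), O6-C9 at 1.57 Å (0.84). The point at 100% of that stretch is not the path's end: its energy stands 16.4 kcal/mol above the minimum at the product end of the path. The step comes with a -22.2 kcal/mol reaction energy in electronic energy between the minima at the two ends of the path at B3LYP-D3(BJ)/def2-SVP in the gas phase.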